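Look first at the two molecules on the board, `O=[C:3]=[CH:7]F` and `FC[CH:8]=[O:4]`. What sits on the reacting atoms? In the ketene, C3 stands between the ketene oxygen and C7, with a double bond to each, and C7 carries one fluorine and one hydrogen. In the aldehyde, C8 has its double bond to O4, and it carries one hydrogen and the fluoromethyl group. Which bonds must change? C7-C8 forms and C3-O4 forms. C7-C3 drops to a single bond, and C8-O4 drops to a single bond. Mark all four on your sketch. Each product as drawn holds a four-membered ring.

Read round that ring with me. C3 keeps its carbonyl oxygen, C7 keeps its fluorine, C8 keeps the fluoromethyl group, and O4 links back to C3. Where is the fork, then? Both paths change the same bonds, and they go by the names of their products: the trans lactone path ends in `O=[C:3]1[O:4][C@H:8](CF)[C@H:7]1F` and the cis lactone path ends in `O=[C:3]1[O:4][C@@H:8](CF)[C@H:7]1F`. You can see the difference in the drawings. In the trans lactone the fluorine on C7 and the fluoromethyl group on C8 stand on opposite sides of the ring, and in the cis lactone they stand on the same side.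

What might you predict from the drawings alone? The forecaster reasoned that the two groups would be small and that their repulsion on the cis lactone path should be mild. The forecaster thought that the fluorine on C7 would lie near the polarized carbonyl region of C8 on that path. It reasoned that the two carbon-fluorine dipoles should stabilize the compact geometry there. The forecaster judged that this preference could outweigh the repulsion. The forecaster expected that the cis lactone path would have the lower barrier.

Now for the energies: energies are given in electronic energy at ωB97M-V/def2-TZVP//B3LYP-D3(BJ)/def2-SVP in the gas phase, unless something else is named, and a barrier is counted from the separated molecules. The blind forecast that the cis lactone path would have the lower barrier does not hold: the barrier in electronic energy above the separated molecules at ωB97M-V/def2-TZVP//B3LYP-D3(BJ)/def2-SVP in the gas phase on the trans lactone path, 12.7 kcal/mol, and that on the cis lactone path, 12.6 kcal/mol, are about the same.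

What do the two saddle points look like? You need one convention for this part: the bond orders are of Wiberg's kind, in the IAO basis, at B3LYP-D3(BJ)/def2-SVP. Go back to your sketch and take the new carbon-carbon bond on each path: C7-C8 at the transition state of the trans lactone path, 2.38 Å, is longer than that bond at the transition state of the cis lactone path, 2.31 Å. Now take the new carbon-oxygen bond: C3-O4 at the transition state of the trans lactone path, 1.85 Å, is shorter than that bond at the transition state of the cis lactone path, 1.92 Å. You have the two distances for each path in front of you, so what do they say about progress? The transition state is early in both paths. Next comes the balance between the two new bonds. C3-O4 and C7-C8 are about equally far along at the transition state of the cis lactone path. Put the paths next to each other on this question, and the two paths are about the same in the share of its change in bond order that C7-C8 has made and the share of its change in bond order that C3-O4 has made, all at the transition state.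

One more pair of barriers belongs here. The barrier in electronic energy above the separated molecules at B3LYP-D3(BJ)/def2-SVP in the gas phase on the trans lactone path, 8.7 kcal/mol, and that on the cis lactone path, 8.7 kcal/mol, are about the same. Where does that leave the two paths on the energies you met at the start? The barrier in electronic energy above the separated molecules at ωB97M-V/def2-TZVP//B3LYP-D3(BJ)/def2-SVP in the gas phase of the cis lactone path and that of the trans lactone path lie 0.1 kcal/mol apart, which counts as about the same. The cis lactone path and the trans lactone path lie too close to name a winner.

Last, turn to the two lactones as products. The reaction energy in electronic energy between the separate, relaxed molecules of the two sides at ωB97M-V/def2-TZVP//B3LYP-D3(BJ)/def2-SVP in the gas phase on the trans lactone path, -46.8 kcal/mol, is lower than that on the cis lactone path, -45.2 kcal/mol.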